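The forecaster had the drawing, the bonds that change, the level, the medium and the question, and it had no number from the calculation. The step in front of it is `O=c1o[cH:3][cH:8][cH:1][c:9]1F.FC(F)[C:7]#[CH:6]>>O=C1O[C@H:3]2[CH:8]=[CH:1][C@:9]1(F)[CH:6]=[C:7]2C(F)F`. As drawn, from left to right, this step is a Diels-Alder reaction of a 2-pyrone with an alkyne. Partner A is `O=c1o[cH:3][cH:8][cH:1][c:9]1F`, which bears C1, C3, C8 and C9, and partner B is `[CH:6]#[C:7]C(F)F`, which bears C6 and C7.

Start with what the drawing itself offers. The ring of partner A has six atoms: the ring oxygen, the carbonyl carbon, and C3, C8, C1 and C9. C3 is joined to the ring oxygen, while C9 carries the fluorine and sits next to the carbonyl carbon. In partner B the triple bond joins C6 and C7, with a hydrogen on C6 and the difluoromethyl group on C7. Two bonds form, C9-C6 and C3-C7, so the ester group ends up as a bridge between C3 and C9. In the drawing, C1-C8 rises to a double bond, while C9-C1 and C8-C3 drop to single bonds and C6-C7 drops from a triple to a double bond.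

The forecaster reasoned that the ring of partner A must give up its delocalisation and pucker to reach the alkyne. It thought that an alkyne would be an inert partner. The forecaster judged that the difluoromethyl group on C7 would help only moderately. It concluded that the barrier would stand above that of simple butadiene additions. The forecaster argued that the bare alkyne end C6 would suit the fluorinated carbon C9, and it pictured C9-C6 as the shorter contact at the transition state. C3-C7 should be the longer contact because C7 carries the difluoromethyl group. The forecaster reasoned that both new bonds would still be far from their final lengths once the ring had puckered. It concluded that the transition state would be central.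

Now the optimised structure, which has a C9-C6 distance of 2.24 Å at the transition state. The forecast of 2.18 Å for C9-C6 was 0.06 Å too short, which counts as a hit. The second new bond comes in with a C3-C7 distance of 2.21 Å. The forecast of 2.36 Å for C3-C7 was 0.15 Å too long, which counts as a hit. As a yardstick, the product carries a C9-C6 distance of 1.52 Å at the product end of the path and a C3-C7 distance of 1.52 Å.

For the bonding itself, charges are IAO charges and bond orders are Wiberg bond orders in the IAO basis, at B3LYP-D3(BJ)/def2-SVP. The two new contacts stand at a C9-C6 bond order of 0.30 at the transition state and a C3-C7 bond order of 0.32. Around the ring the calculation has a C1-C8 bond order of 1.44, a C9-C1 bond order of 1.37 and a C8-C3 bond order of 1.39. The alkyne carbons keep a C6-C7 bond order of 2.46. On average the two forming bonds stand at 32% of their change in bond order. The blind forecast that the transition state would be central does not hold: the transition state is early.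

Now the energies: barriers are counted from the complex of the two partners; unless something else is named they are given in electronic energy, in the gas phase, at B3LYP-D3(BJ)/def2-TZVP//B3LYP-D3(BJ)/def2-SVP. For the frontier orbitals of the two partners, the gap from the HOMO of partner A to the LUMO of partner B at B3LYP-D3(BJ)/def2-SVP, 6.7 eV, and the gap from the HOMO of partner B to the LUMO of partner A at B3LYP-D3(BJ)/def2-SVP, 6.5 eV, are about the same. Over the whole step the calculation has a reaction energy of -29.8 kcal/mol in electronic energy between the minima at the two ends of the path at B3LYP-D3(BJ)/def2-TZVP//B3LYP-D3(BJ)/def2-SVP in the gas phase.

The cost of reaching the saddle-point shape is split between the two partners. The 17.8 kcal/mol of electronic energy to distort partner A, the 12.0 kcal/mol of electronic energy to distort partner B and the electronic interaction energy of -15.8 kcal/mol between them add up to the barrier of 14.0 kcal/mol in electronic energy above the separated molecules at B3LYP-D3(BJ)/def2-SVP in the gas phase. The height to set beside all this is a barrier of 23.5 kcal/mol in electronic energy above the complex of the two partners at B3LYP-D3(BJ)/def2-TZVP//B3LYP-D3(BJ)/def2-SVP in the gas phase. The blind forecast of 27.5 kcal/mol for the barrier in electronic energy above the complex of the two partners at B3LYP-D3(BJ)/def2-TZVP//B3LYP-D3(BJ)/def2-SVP in the gas phase was 4.0 kcal/mol too high. With the geometries unchanged, a better level, ωB97M-V/def2-TZVP, gives this step a barrier of 24.2 kcal/mol above the complex of the two partners and a reaction energy of -38.9 kcal/mol.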